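In `O=c1o[cH:8][cH:5][cH:7][c:3]1F.C[C:9]#[C:2]C=O>>C[C:9]1=[C:2](C=O)[C@:3]2(F)C(=O)O[C@H:8]1[CH:5]=[CH:7]2` the bonds to be made are C3-C2 and C8-C9, and no bond is broken outright. As drawn, from left to right, this step is a Diels-Alder reaction of a 2-pyrone with an alkyne.

The six-membered ring of `O=c1o[cH:8][cH:5][cH:7][c:3]1F` holds, in order, the carbonyl carbon, the ring oxygen, C8, C5, C7 and C3, and C3 closes back onto the carbonyl carbon. The two carbons that receive new bonds are the outer atoms of the four-carbon stretch C8, C5, C7, C3. C3 carries a fluorine and stands next to the ring carbonyl carbon. C8 carries one hydrogen and stands next to the ring oxygen. C5 and C7, the inner atoms of the stretch, carry one hydrogen each. In `C[C:9]#[C:2]C=O` the triple bond runs between C2 and C9. C2 bears a formyl group and C9 a methyl group, and neither carbon carries a hydrogen. The drawing joins the fluorine-bearing carbon to the formyl-bearing carbon, and the carbon beside the ring oxygen to the methyl-bearing carbon.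

The remaining bonds of the carbon framework change with these two. With the pyrone written with double bonds at C3-C7 and C5-C8, C3-C7 drops to a single bond, C5-C8 drops to a single bond, and C7-C5 rises to a double bond. C2-C9, triple in the alkyne, drops to a double bond. A new six-membered ring runs through C3, C2, C9, C8, C5 and C7, and the six atoms of the pyrone ring stay joined in a ring of their own. In `C[C:9]1=[C:2](C=O)[C@@:3]2(F)[CH:7]=[CH:5][C@@H:8]1OC2=O` C3 and C8 are bridgeheads, linked by three bridges of two atoms each: C2 and C9, which keep the formyl and methyl groups on their double bond; C7 and C5, with their hydrogens; and the carbonyl carbon and ring oxygen of the lactone. C3 now has four single-bonded neighbours: the fluorine, C2, C7 and the carbonyl carbon. C8 likewise has four: its hydrogen, the ring oxygen, C9 and C5.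

Counted from the complex of the two partners, the energies are electronic, at B3LYP-D3(BJ)/def2-SVP in the gas phase; how far a bond has come is measured by the share made of its change in Wiberg bond order from end to end of the path. 23.8 kcal/mol is the barrier, -32.4 kcal/mol the reaction energy. The saddle point has C3-C2 at 2.38 Å (bond order 0.24) and C8-C9 at 2.07 Å (bond order 0.41). On the mean the two forming bonds have come 33% of their way at the saddle point; the 375 steps of its class computed alike show a median of 33%, eight of ten between 31% and 34%: this step lies at that median. Cut in two at their median reaction energy, -32.2 kcal/mol, these steps part so: the more downhill half has its saddle points at a median of 32%, the other half at 34%: in this class the bonds have come less far at the saddle points of the more downhill steps; this step is of the more downhill half. Beside two other classes computed alike, from the most downhill on, each with its median reaction energy and the median of how far the bonds have come at its saddle points: 105 steps of the kind a 1,3-dipolar cycloaddition of a carbonyl oxide to an alkene: -52.4 kcal/mol, 21%; this step's own class, 375 steps: -32.2 kcal/mol, 33%; 54 steps of the kind a [2+2] cycloreversion of a 4-alkylidene beta-lactone to two ketenes: +24.5 kcal/mol, 57%. On a next step of this step's class allow for 2 points to either side of the class's median: eight of ten or more of its steps lie within that; less far the more downhill that next step is.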